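`[c:4]1([c:8]([o:6]cc1)[C:2](=[O:7])[NH:3][c:1]1ccc(c(c1)Cl)N1Cc2c(C1=O)nccc2)C`

I start at C2-N3, the bond that turns. I draw the whole molecule first: `[c:4]1([c:8]([o:6]cc1)[C:2](=[O:7])[NH:3][c:1]1ccc(c(c1)Cl)N1Cc2c(C1=O)nccc2)C`. No bond forms or breaks: this is a rotation about the carbon-nitrogen bond in an N-aryl amide. I ask what sits on each end of this bond. C2 carries O7 and C8. C8 is a member of a furan ring, and that ring gives it its neighbours: O6, the ring oxygen, and C4, which bears a methyl group. N3 carries H3 and C1. C1 belongs to a benzene ring. That ring holds a chlorine atom, and opposite C1 it holds the nitrogen of a lactam, whose ring is fused to a pyridine ring. That whole aryl arm swings with N3, while the furan ring stays on C2. Both geometries and energies rest on a neural network potential, OrbMol v2.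

The drawing fixes the bonds and leaves the shape open. I have questions. Which substituent on N3 faces O7 at the start, and which at the end? How far round does each torsion travel? Does C2-N3 stretch once the turn is under way? Does C2-O7 answer? Does N3 keep its bonds in a plane, or does it fold? Does H3 stay within reach of O6? Does the furan ring stay in line with the carbonyl, or does it tilt about C8-C2? What does the trip cost, each way?

I take the ends first. C1 and H3 trade places: C1 is on the side of O7 in the form it leaves, H3 in the form it reaches. I follow the torsions. The torsion O7-C2-N3-H3 goes from about 180° in the form it leaves to 71° at the saddle point and to about 5° in the form it reaches. The torsion angle O7-C2-N3-C1 is about 0° in the form it leaves, -63° at the saddle and about -155° in the form it reaches. At the transition state C1 and H3 straddle the carbonyl plane and lean toward O7. Now the bond lengths. C2-N3 is 1.37 Å in the form it leaves, 1.44 Å at the saddle point and 1.38 Å in the form it reaches. C2-O7 is 1.22 Å in the form it leaves, 1.21 Å at the transition state and 1.22 Å in the form it reaches. I turn to the fold. The sum of the three bond angles at N3 is 360° in the form it leaves, about 345° in the transition structure and 358° in the form it reaches. Then the furan side. The contact H3···O6 comes to 3.3 Å at the saddle, against 2.2 Å in the form it leaves and 3.8 Å in the form it reaches. At the saddle point the tilt about C8-C2, counted from flat, comes to about 0°; it is about 0° in the form it leaves and about 25° in the form it reaches.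

Last, the energies. Values are gas-phase electronic energy, counted from the starting minimum. I find a barrier of 16.5 kcal/mol on this path. The path started from one starting conformer. Counted from the start, the final form is 5.5 kcal/mol higher. Just one of the two paths over the top was computed. I write down a return barrier of 11.0 kcal/mol as well. OrbMol v2 approximates ωB97M-V with def2-TZVPD.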